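Start with three bonds in this reaction, `C[C:3](C)=[O+:6][O-:8].Fc1c(F)c(F)c(C[SH:4])c(F)c1F>>C[C:3](C)([O:6][OH:8])[S:4]Cc1c(F)c(F)c(F)c(F)c1F`: you have to make C3-S4 and O8-H4, and you have to break S4-H4. The step drawn here, read from left to right, is an addition of the S-H bond of a single thiol molecule across a carbonyl oxide, computed in the gas phase. For the two molecules, partner A is `C[C:3](C)=[O+:6][O-:8]`, which bears C3, O6 and O8, and partner B is `Fc1c(F)c(F)c(C[SH:4])c(F)c1F`, which bears H4 and S4.

Now look at what surrounds the reacting atoms. C3 carries two methyl groups and is doubly bonded to O6, which bears a formal positive charge, while the terminal O8 bears a formal negative charge. S4 holds H4 and a methylene group, and that methylene group is attached to a benzene ring with five fluorine atoms. In the product, C3-O6 drops to a single bond. What questions does this leave you with? Is there an intermediate on the way from one side to the other? How far has each bond come at the saddle point? And what does it cost to bring the two molecules into that shape?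

Take the path itself. The path has a single stage. What does the saddle point look like? The optimised structure has C3-S4 at 2.77 Å and O8-H4 at 1.36 Å and S4-H4 at 1.55 Å at the transition state. For the progress of each bond, charges are IAO charges and bond orders are Wiberg bond orders in the IAO basis, at B3LYP-D3(BJ)/def2-SVP. The carbon-oxygen bond at C3 stands as C3-O6 with a bond order of 1.39 at the transition state. And the three bonds you began with? C3-S4 has made 23% of its change in bond order; O8-H4 has made 36% of its change in bond order; S4-H4 has made 34% of its change in bond order. What about H4, as it travels from S4 to O8? Along the path O8-H4 and S4-H4 change together, and at the transition state, O8-H4 and S4-H4 are about equally far along. Where does that place the saddle point between the two ends? On average the three forming and breaking bonds stand at 31% of their change in bond order at the transition state, and the transition state is early.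

Only now do you ask about height, and here is the footing for the energies: unless something else is named, barriers are counted from the separated molecules and given in electronic energy, in the gas phase, at ωB97M-V/def2-TZVP//B3LYP-D3(BJ)/def2-SVP. The calculation gives a -5.3 kcal/mol barrier at ωB97M-V/def2-TZVP//B3LYP-D3(BJ)/def2-SVP in the gas phase, in electronic energy, above the separated molecules. And from the complex? You find a 6.4 kcal/mol barrier at ωB97M-V/def2-TZVP//B3LYP-D3(BJ)/def2-SVP in the gas phase, in electronic energy, above the complex of the two partners. The separated molecules first bind to a complex that lies 11.7 kcal/mol below them; the saddle point lies above that complex and below the separated molecules: hence the minus sign.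

What does it cost to bend each partner into shape? The electronic distortion energy of partner A at B3LYP-D3(BJ)/def2-SVP in the gas phase, 9.3 kcal/mol, and that of partner B, 9.9 kcal/mol, are about the same. What do the bent partners get back from each other? Between them stands an electronic interaction energy of -31.0 kcal/mol between the two distorted partners at the transition state at B3LYP-D3(BJ)/def2-SVP in the gas phase.

Where does the step end? It ends at `CC(C)(OO)SCc1c(F)c(F)c(F)c(F)c1F`, with a reaction energy of -43.0 kcal/mol at ωB97M-V/def2-TZVP//B3LYP-D3(BJ)/def2-SVP in the gas phase, in electronic energy, between the separate, relaxed molecules of the two sides.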